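`[RhH2+:6]<-1<-2(<-[P:1](C)(CC[P:5]2(C)C)C)(<-[OH]C)<-[CH:3](CCOC(=O)c2c(c3cnn(c3nc2C)CCCCC)N)=[CH2:2]1`

The organic partner is a butenyl ester of a pyridine ring fused to a pyrazole ring, with amino, methyl and pentyl groups on that fused pair, and it sits side-on on Rh6 through its terminal alkene C3-C2: `[RhH2+:6]<-1<-2(<-[P:1](C)(CC[P:5]2(C)C)C)(<-[OH]C)<-[CH:3](CCOC(=O)c2c(c3cnn(c3nc2C)CCCCC)N)=[CH2:2]1>>[RhH+:6]<-1(<-[OH]C)(<-[P:1](C)(C)CC[P:5]1(C)C)[C@H:3]([CH3:2])CCOC(c1c(nc2c(c1N)cnn2CCCCC)C)=O`.

You asked what this alkene does on the metal, and the drawing gives the outline. The change drawn is an insertion of an alkene into one rhodium-hydrogen bond of a cationic dihydride. Which atoms move? C2-H6 forms while Rh6-H6 and Rh6-C2 turn into an agostic contact. The second hydrogen on Rh6 stays in place, and C3 ends up bonded to Rh6, with C2 as the methyl end of a new alkyl group that still carries the ester chain. Geometries and energies stem from OrbMol v2 (a neural network potential).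

What else sits on the metal? In the starting complex Rh6 bears bis(dimethylphosphino)ethane and methanol. What is the overall charge? The whole bears a single positive charge, with no counterion. How does the alkene lie before anything moves? At the start the alkene is already lined up with the bond from Rh6 to H6. What does the metal keep hold of once the hydrogen has moved? At the end H6 and C2 are held by Rh6 in an agostic contact that is not drawn.

Now follow the shape across the three points, starting with the bonds that break. Rh6-H6 is 1.58 Å in the reactant form, 1.62 Å at the saddle point and 1.84 Å in the product form. Rh6-C2 runs from 2.27 Å through 2.24 Å in the transition structure to 2.31 Å. For the bond that forms, in the product form C2-H6 measures 1.19 Å. The saddle-point length of C2-H6 is left out, as the method fixes it less well. At the saddle point C3-C2 reads 1.42 Å; it is 1.37 Å in the reactant form and 1.49 Å in the product form. Rh6-C3 is 2.15 Å in the transition state and 2.07 Å in the product form. The two phosphorus atoms move as well. Rh6-P5 is 2.32 Å at the saddle point, against 2.37 Å in the reactant form and 2.23 Å in the product form. Rh6-P1 passes from 2.26 Å through 2.31 Å in the transition structure to 2.36 Å.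

Those geometries each carry an energy. OrbMol v2 imitates ωB97M-V/def2-TZVPD, and a small network taught at this level on like steps corrected the electronic energies. Now we can read the profile. Barriers count from the starting minimum, as gas-phase electronic energy. The path crosses a saddle point 4.6 kcal/mol above the start. A single initial conformer underlies the barrier. The end minus the start comes to -0.2 kcal/mol, and the two count as level. Forms with the ligands rearranged were not computed. Electronic energies contain no zero-point energy, and a hydrogen moves in this step.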